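Notes to self, starting from the drawing: `CC[N:8]=[N+:4]=[N-:5].c1coc([C:2]#[CH:1])c1>>CC[n:8]1[n:4][n:5][cH:1][c:2]1-c1ccco1`. An ethyl group sits on N8, the far end of the azide chain from N5. C2 carries the furan ring, while C1 is the terminal alkyne carbon and bears only its hydrogen. Partner A is `CC[N:8]=[N+:4]=[N-:5]`, which bears N4, N5 and N8, and partner B is `[CH:1]#[C:2]c1ccco1`, which bears C1 and C2. As drawn, from left to right, this step is a 1,3-dipolar cycloaddition of an azide to an alkyne.

What has to happen? Two bonds form, N8-C2 and N5-C1. The product is a five-membered ring of N8, N4, N5, C1 and C2, with the ethyl group still on N8 and the furan ring still on C2.

From these structures one would expect the two ends to differ. The forecaster reasoned that the furan ring on C2 would stabilize charge or radical character building at C2, which would make C1 the reactive end of the alkyne. On the azide side, N5 should carry the largest share of the frontier orbital density. N8 should be the less reactive end, with the ethyl group on it. Both arguments should put N5-C1 further along at the transition state than N8-C2, and N8-C2 should be the longer of the two. The forecaster also reasoned that the step would pay a price for bringing the ethyl group and the furan ring next to each other, and it guessed a value for the barrier and a length for each new bond.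

Now the transition state. The reacting atoms form a ring of five atoms there, and the saddle point has a single imaginary frequency of 423i cm-1. The optimised structure shows lengths of 2.26 Å for N8-C2 and 2.11 Å for N5-C1 at the transition state. On the length of N8-C2, the forecast of 2.30 Å for N8-C2 proved 0.04 Å too long, which counts as a hit. The forecast of 2.15 Å for N5-C1 proved 0.04 Å too long, which counts as a hit. For comparison, the path ends with N8-C2 measuring 1.37 Å at the product end of the path and N5-C1 measuring 1.35 Å.

How far has each bond come? By bond order is meant the Wiberg bond order in the IAO basis, by charge the IAO charge, at B3LYP-D3(BJ)/def2-SVP. N8-C2 has covered 20% of the way to its product bond order at the transition state, and N5-C1 has covered 24% of the way to its product bond order. The step shows a synchronicity of 0.91 at the transition state. Turning to the relative progress of the pair, the blind forecast that N5-C1 would be further along than N8-C2 at the transition state does not hold: at the transition state, N5-C1 and N8-C2 are about equally far along. Inside the partners, the saddle point has N8-N4 with a bond order of 1.50 at the transition state, N4-N5 with a bond order of 2.08 and C2-C1 with a bond order of 2.45. The transition state is early, and the path has a single stage.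

How high is the climb? Energies are given in electronic energy at ωB97M-V/def2-TZVP//B3LYP-D3(BJ)/def2-SVP in the gas phase and a barrier is counted from the separated molecules, unless something else is named. The calculation gives a barrier that comes to 18.0 kcal/mol above the separated molecules, in electronic energy at ωB97M-V/def2-TZVP//B3LYP-D3(BJ)/def2-SVP in the gas phase. The blind forecast of 19.5 kcal/mol for the barrier in electronic energy above the separated molecules at ωB97M-V/def2-TZVP//B3LYP-D3(BJ)/def2-SVP in the gas phase proved 1.5 kcal/mol too high, which counts as a hit.

What does it cost to bend each partner into shape? The electronic distortion energy of partner A at B3LYP-D3(BJ)/def2-SVP in the gas phase, 17.4 kcal/mol, is larger than that of partner B, 8.8 kcal/mol. In the full balance for this saddle point, the 17.4 kcal/mol of electronic energy to distort partner A, the 8.8 kcal/mol of electronic energy to distort partner B and the electronic interaction energy of -14.5 kcal/mol between them add up to the barrier of 11.7 kcal/mol in electronic energy above the separated molecules at B3LYP-D3(BJ)/def2-SVP in the gas phase.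

Where does the step end? The drawn triazole ring closes the step with a reaction energy that comes to -76.0 kcal/mol between the separate, relaxed molecules of the two sides, in electronic energy at ωB97M-V/def2-TZVP//B3LYP-D3(BJ)/def2-SVP in the gas phase.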